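The question is which bonds change in the step below, and where the step stands in its class. In `C[Si:5](C)(C)[N:1](c1ccncc1)[CH:2]=[O:4]>>C[Si:5](C)(C)[O:4]/[CH:2]=[N:1]/c1ccncc1`, Si5 carries three methyl groups, while N1 is bonded to Si5, to a pyridine ring and to the formyl carbon C2, and C2 bears one hydrogen and the oxygen O4. The step drawn here, read from left to right, is a 1,3-shift of a silyl group from nitrogen to oxygen. The molecule on the left, `C[Si:5](C)(C)[N:1]([CH:2]=[O:4])c1ccncc1`, is a formamide whose nitrogen bears the trimethylsilyl group, with a double bond joining C2 and O4. The ring has six members, and its nitrogen stands opposite the point of attachment. The molecule on the right, `C[Si:5](C)(C)[O:4]/[CH:2]=[N:1]/c1ccncc1`, is a trimethylsilyl formimidate, in which O4 bears the trimethylsilyl group and a double bond joins C2 and N1. The new bond on the product side is Si5-O4. The bond that is gone is Si5-N1. N1-C2 rises to a double bond, and C2-O4 drops to a single bond. In the product, N1 has two neighbours, C2 and the ring, and O4, a terminal atom in the reactant, links Si5 to C2. A reaction energy is the difference between the reactant and the product, each at its lowest located minimum; the geometries come from B3LYP-D3(BJ)/def2-SVP and stay the same at both levels; the energies are electronic, in the gas phase. For this step the calculation gives a reaction energy of 1.3 kcal/mol at B3LYP-D3(BJ)/def2-SVP and of -0.4 kcal/mol at ωB97M-V/def2-TZVP: a shift of -1.7 kcal/mol; so the reaction energy changes sign with the level. In this class, with 198 steps counted, shifts run from -2.9 kcal/mol to -1.3 kcal/mol in eight cases of ten, with a median of -1.7 kcal/mol; among those counted, this step lies inside that span. On a further step of the class, its reaction energy at B3LYP-D3(BJ)/def2-SVP less 1.7 kcal/mol stands for the one at ωB97M-V/def2-TZVP, give or take 1.2 kcal/mol (how far the span above reaches from its median); it is the shift's spread that the margin measures: how near either level comes to the true value is another matter. On this step 1.3 kcal/mol less 1.7 kcal/mol gives -0.4 kcal/mol, which is the value computed at ωB97M-V/def2-TZVP to the tenth.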